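As drawn, both members are dienes that close to a cyclobutene. The amino member is `C/[CH:2]=[C:8](\C)[C:7](N)=[CH2:9]`, the hydroxy member `C/[CH:2]=[C:8](\C)[C:7](O)=[CH2:9]`. C2 carries a methyl group and a hydrogen, C8 a methyl group, and C9 is an unsubstituted methylene end. The one position that varies is C7, which holds the amino group in one member and the hydroxy group in the other. C7 is bonded to C9 and to C8. It takes no part in the new bond itself but stands next to one of its ends. The bond C2-C9 forms, and the reacting atoms make a ring of four atoms at the transition state. In the drawn structures C7-C9 drops to a single bond, C8-C2 drops to a single bond, and C7-C8 rises to a double bond.

The forecaster reasoned that the group on C7 is conjugated with the C7-C9 double bond in the reactant, and that the amino group would stabilise this starting point more strongly than the hydroxy group. It reasoned that this conjugation would be given up on the way to the transition state, while the emerging C7-C8 double bond would not yet compensate. The forecaster argued that extra electron density pushed onto C9 would not help closure onto C2. From both arguments it expected the hydroxy member to have the lower barrier, and it expected the difference between the members to be small.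

For the energies, barriers are counted from the minimum at the reactant end of the path; unless something else is named they are given in electronic energy, in the gas phase, at ωB97M-V/def2-TZVP//B3LYP-D3(BJ)/def2-SVP. On the ordering of the two members, the blind forecast that the hydroxy member would have the lower barrier does not hold: the barrier in electronic energy above the minimum at the reactant end of the path at ωB97M-V/def2-TZVP//B3LYP-D3(BJ)/def2-SVP in the gas phase for the hydroxy member, 41.0 kcal/mol, is higher than that for the amino member, 38.9 kcal/mol. The barrier in electronic energy above the minimum at the reactant end of the path at ωB97M-V/def2-TZVP//B3LYP-D3(BJ)/def2-SVP in the gas phase of the hydroxy member lies 2.1 kcal/mol above that of the amino member. As to the size of the separation, the blind forecast of 1.5 kcal/mol for the gap by which the hydroxy member would lie below the other, both barriers taken in electronic energy above the minimum at the reactant end of the path at ωB97M-V/def2-TZVP//B3LYP-D3(BJ)/def2-SVP in the gas phase, came out 3.6 kcal/mol too large.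

The geometry's own level can be set beside this. There the amino member has a barrier of 37.4 kcal/mol in electronic energy above the minimum at the reactant end of the path at B3LYP-D3(BJ)/def2-SVP in the gas phase for the amino member. The hydroxy member has a barrier of 40.1 kcal/mol in electronic energy above the minimum at the reactant end of the path at B3LYP-D3(BJ)/def2-SVP in the gas phase for the hydroxy member.

The transition states come next, and here by bond order is meant the Wiberg bond order in the IAO basis, at B3LYP-D3(BJ)/def2-SVP. For the bond C2-C9, the calculation finds that the two members are about the same in the C2-C9 distance and the share of its change in bond order that C2-C9 has made, all at the transition state. On the position along the path, the transition state is central in both members. At the far end of the step, the reaction energy in electronic energy between the minima at the two ends of the path at ωB97M-V/def2-TZVP//B3LYP-D3(BJ)/def2-SVP in the gas phase for the hydroxy member, 4.4 kcal/mol, is higher than that for the amino member, 2.2 kcal/mol.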